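`[CH:8]#[N+:3][S-:6].CC(C)N(C)[C:7]#[N:5]`

The bonds you have to make, C8-N5 and S6-C7, stand in this drawing: `[CH:8]#[N+:3][S-:6].CC(C)N(C)[C:7]#[N:5]>>CC(C)N(C)[c:7]1[s:6][n:3][cH:8][n:5]1`. The step drawn here, read from left to right, is a 1,3-dipolar cycloaddition of a nitrile sulfide to a cyano group.

What are you looking at on the left? One molecule, `[CH:8]#[N+:3][S-:6]`, is the nitrile sulfide: C8 is triple-bonded to N3, and N3 is bonded to S6, with a formal plus charge on N3 and a formal minus charge on S6. The other, `CC(C)N(C)[C:7]#[N:5]`, holds the cyano group, with C7 triple-bonded to N5.

And on the right? You find one molecule, `CC(C)N(C)c1ncns1`, a thiadiazole: a five-membered ring of one sulfur, two nitrogens and two carbons.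

Where do the new bonds run? C8-N5 forms between the carbon end of the nitrile sulfide and the nitrogen of the cyano group, and S6-C7 forms between the sulfur end and the cyano carbon.

Which bonds are gone? No bonded pair of atoms comes apart. C8-N3 and N5-C7, both triple on the left, are ring bonds on the right, each drawn double in a Kekulé form. The formal charges on N3 and S6 are gone from the product.

What sits at the reacting atoms? C8 carries a hydrogen, and C7 carries an amine nitrogen with one methyl and one isopropyl group. S6 and N5 carry no substituent.

Each reaction energy is the difference between the separate, relaxed molecules of the two sides: what the product side has, less what the reactant side has; in this class two molecules become one; energies, geometries and harmonic frequencies alike come from B3LYP-D3(BJ)/def2-SVP, gas phase; 298.15 K, every species an ideal gas at 1 atm. This step's reaction energy: -63.0 kcal/mol in electronic energy, -46.4 kcal/mol in free energy; the correction is +16.6 kcal/mol. Two molecules end as one, so free motion has turned into vibration: the entropy term alone comes to +13.3 kcal/mol; the rest of the correction, +3.3 kcal/mol, is zero-point energy and thermal enthalpy. Across all classes, over 22,021 computed steps in which two molecules become one (none larger than 28 non-hydrogen atoms), the corrections have their median at +18.1 kcal/mol; +16.1 kcal/mol to +19.7 kcal/mol holds four in five; for a similar step of a class not counted here: add 18.1 kcal/mol to its electronic reaction energy; margin 2.0 kcal/mol. That margin comes from the classes counted, most of them cycloadditions, and does not hold for every class: many steps that join two molecules add only about 15 kcal/mol. +17.4 kcal/mol is the median correction of 61 counted steps of this one class; four in five of them lie from +16.4 kcal/mol to +18.3 kcal/mol; this step lies inside that range. With the class known, add 17.4 kcal/mol to a further step's electronic reaction energy to get the one in free energy, with a margin of 1.0 kcal/mol (how far that range reaches from its median); it is the correction's spread that the margin measures: how accurate the reaction energy is at this level is another matter. On this step the coarser rule gives -44.9 kcal/mol against -46.4 kcal/mol computed: 1.5 kcal/mol apart, inside the coarser rule's margin of 2.0 kcal/mol. The class's rule, worked likewise: -63.0 kcal/mol plus 17.4 kcal/mol gives -45.6 kcal/mol, 0.8 kcal/mol from the computed -46.4 kcal/mol, inside the class's margin of 1.0 kcal/mol; the nearer estimate is the class's.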